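A hydroxyl group and a hydroxymethyl group sit on one ring carbon of a three-membered lactam, a carbonyl oxygen sits on the neighbouring ring carbon, and the other molecule is allene: `O=[C:6]1N[C:9]1(CO)[OH:1].C=[C:2]=[CH2:5]>>C=[C:2]([C:6](=O)N[C:9](CO)=[O:1])[CH3:5]`. Steps of two public data sets, computed anew, with the same pattern of forming, breaking and order-changing bonds between the same elements make up its class. The lactam ring holds C6, C9 and a nitrogen that carries one hydrogen. C6 is the carbonyl carbon, with ring bonds to that nitrogen and to C9. C9 bears no hydrogen: beyond its two ring bonds it has the hydroxymethyl group and the hydroxyl oxygen O1, and H1 is the hydrogen on O1. Allene is a chain of three carbons joined by two cumulated double bonds. C2 is its central carbon, which bears no hydrogen, and C5 is one of its two methylene ends; the other methylene end carries no label and has no bond on the list of changes. The ring bond C6-C9 breaks, and this opens the three-membered ring, while C6 and C9 both stay bonded to the nitrogen. C6-C2 forms, a new bond from the carbonyl carbon to the central carbon of allene. The O1-H1 bond breaks and C5-H1 forms, so that the hydroxyl hydrogen ends on the methylene carbon C5. C9-O1 rises to a double bond, and C5-C2 drops to a single bond. At the saddle point, H1, O1, C9, C6, C2 and C5 form a ring of six atoms. New in the product is an open-chain imide, with C6 and C9 as two carbonyl carbons on one nitrogen, and C2 as an alkene carbon bearing that acyl group, a methyl group and a methylene end. Barriers from the separated molecules, in electronic energy, in the gas phase, on geometries optimised at B3LYP-D3(BJ)/def2-SVP. This step's barrier is 43.1 kcal/mol at M06-2X/def2-TZVP and 41.8 kcal/mol at ωB97M-V/def2-TZVP: it moves by -1.3 kcal/mol. Its class, 68 steps computed alike, has a median of -0.3 kcal/mol for that change, with eight of ten from -1.1 kcal/mol to +1.4 kcal/mol: this step lies under the lower end of that span. Between M06-2X/def2-TZVP and ωB97M-V/def2-TZVP the class's median move is small, -0.3 kcal/mol: on a next step of this class computed alike it is the allowance that counts: 1.7 kcal/mol around the barrier at M06-2X/def2-TZVP with the median added, as in eight of ten or more of these steps. On this step itself 43.1 kcal/mol with the median added gives 42.8 kcal/mol, 1.0 kcal/mol from the 41.8 kcal/mol at ωB97M-V/def2-TZVP: within that allowance; that allowance is the span's longer side: a step can lie beyond the nearer end of the span and within the allowance; without the median added the miss is 1.3 kcal/mol; this step is one of the 68 steps counted.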